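`C[C:8](C)=[N+:9]=[N-:3].Fc1cc(F)cc(C[C:4]#[CH:2])c1`

The diazo carbon C8 of `C[C:8](C)=[N+:9]=[N-:3]` carries two methyl groups and is joined through N9 to the terminal nitrogen N3. In `[CH:2]#[C:4]Cc1cc(F)cc(F)c1` the triple bond links C2, which bears a hydrogen, to C4, which bears a methylene group with a difluorophenyl ring on it. The step as drawn is `C[C:8](C)=[N+:9]=[N-:3].Fc1cc(F)cc(C[C:4]#[CH:2])c1>>C[C:8]1(C)[N:9]=[N:3][CH:2]=[C:4]1Cc1cc(F)cc(F)c1`. As drawn, from left to right, this step is a 1,3-dipolar cycloaddition of a diazo compound to an alkyne. Two new bonds form, C8-C4 and N3-C2. The ring of the product has five atoms: C8, N9, N3, C2 and C4. In that ring C8 keeps both methyl groups, a double bond joins N9 to N3, and another joins C2 to C4.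

The forecaster reasoned that C8 would rather attack C2 and that bonding it to the substituted C4 would cost energy. The forecaster thought that the two methyl groups on C8 would speed the reaction and offset part of that cost. The forecaster concluded that the cost should remain the stronger effect. The forecaster expected the exchange of pi bonds for the two new bonds to release energy; it reasoned that the ring, with a saturated C8, would gain no special stabilisation.

How high is the barrier? To put a figure on it, here the level is ωB97M-V/def2-TZVP//B3LYP-D3(BJ)/def2-SVP in the gas phase, energies are told in electronic energy and a barrier is measured from the separated molecules, save where something else is named. The calculation finds a barrier of 12.7 kcal/mol above the separated molecules, in electronic energy at ωB97M-V/def2-TZVP//B3LYP-D3(BJ)/def2-SVP in the gas phase. The blind forecast of 20.0 kcal/mol for the barrier in electronic energy above the separated molecules at ωB97M-V/def2-TZVP//B3LYP-D3(BJ)/def2-SVP in the gas phase proved 7.3 kcal/mol too high. With the zero-point term the figure becomes a barrier of 14.0 kcal/mol above the separated molecules, in electronic energy with zero-point energy at ωB97M-V/def2-TZVP//B3LYP-D3(BJ)/def2-SVP in the gas phase. The enthalpy of activation is the enthalpy of the transition state minus that of the reactants, at constant pressure. Its value here is a barrier of 13.3 kcal/mol above the separated molecules, in enthalpy at ωB97M-V/def2-TZVP//B3LYP-D3(BJ)/def2-SVP in the gas phase. The barrier, counted from the separated molecules, moves by 0.6 kcal/mol when enthalpy takes the place of electronic energy at B3LYP-D3(BJ)/def2-SVP in the gas phase: the two values count as about the same. Free energy comes next, with a barrier of 26.8 kcal/mol above the separated molecules, in free energy (harmonic, 1 atm) at ωB97M-V/def2-TZVP//B3LYP-D3(BJ)/def2-SVP in the gas phase. The barrier, counted from the separated molecules, rises by 14.1 kcal/mol when free energy (harmonic, 1 atm) takes the place of electronic energy at B3LYP-D3(BJ)/def2-SVP in the gas phase. Grimme's treatment of the low modes yields a barrier of 27.7 kcal/mol above the separated molecules, in free energy (low modes after Grimme, 1 atm) at ωB97M-V/def2-TZVP//B3LYP-D3(BJ)/def2-SVP in the gas phase. The other standard state gives a barrier of 24.9 kcal/mol above the separated molecules, in free energy (harmonic, 1 M) at ωB97M-V/def2-TZVP//B3LYP-D3(BJ)/def2-SVP in the gas phase. Combined with the low-mode treatment, it gives a barrier of 25.8 kcal/mol above the separated molecules, in free energy (low modes after Grimme, 1 M) at ωB97M-V/def2-TZVP//B3LYP-D3(BJ)/def2-SVP in the gas phase.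

All of these figures start from the separated molecules. The path itself starts at a minimum, the complex of the two partners. Counted from there, the saddle point stands at a barrier of 19.0 kcal/mol above the complex of the two partners, in electronic energy at ωB97M-V/def2-TZVP//B3LYP-D3(BJ)/def2-SVP in the gas phase. The same zero yields a barrier of 21.7 kcal/mol above the complex of the two partners, in free energy (harmonic, 1 atm) at ωB97M-V/def2-TZVP//B3LYP-D3(BJ)/def2-SVP in the gas phase.

Now the far end of the path. The blind forecast of -42.0 kcal/mol for the reaction energy in electronic energy between the separate, relaxed molecules of the two sides at ωB97M-V/def2-TZVP//B3LYP-D3(BJ)/def2-SVP in the gas phase proved 18.6 kcal/mol too high. The calculation arrives at a -60.6 kcal/mol reaction energy between the separate, relaxed molecules of the two sides, in electronic energy at ωB97M-V/def2-TZVP//B3LYP-D3(BJ)/def2-SVP in the gas phase. The path shows a -54.4 kcal/mol reaction energy between the minima at the two ends of the path, in electronic energy at ωB97M-V/def2-TZVP//B3LYP-D3(BJ)/def2-SVP in the gas phase. The step has a -49.1 kcal/mol reaction energy between the minima at the two ends of the path, in electronic energy at B3LYP-D3(BJ)/def2-SVP in the gas phase.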